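`Cl[C:1]([CH:4]=[CH2:8])=[CH2:3].O=C(C(F)(F)F)[CH:7]=[CH2:6]`

When only the group on C1 of the diene is exchanged across five members of one ring-forming reaction, which other quantity changes along with the barrier?

All five members join a diene to the same partner, `C=CC(=O)C(F)(F)F`, a ketone with a vinyl group on one side of the carbonyl carbon and the trifluoromethyl group on the other. With labels, and taking the chloro member as the example, the reaction is `Cl[C:1]([CH:4]=[CH2:8])=[CH2:3].O=C(C(F)(F)F)[CH:7]=[CH2:6]>>O=C(C(F)(F)F)[C@H:7]1[CH2:3][C:1](Cl)=[CH:4][CH2:8][CH2:6]1`. Two bonds form, C8-C6 and C3-C7. Both join an end of the diene to a carbon of the vinyl group: C6 is the methylene end of that group, and C7 is the carbon joined to the carbonyl carbon. No atom leaves, and the carbonyl group and the trifluoromethyl group keep their bonds. Within the carbon framework, C1-C3 drops to a single bond, C8-C4 drops to a single bond, and C6-C7 drops to a single bond, while C4-C1 rises to a double bond. The product ring has six members: C1, C3, C7, C6, C8 and C4. At the transition state, the reacting atoms of each member form a ring of six atoms.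

What differs is one substituent. It sits on C1, an inner carbon of the diene, bonded to C3 and C4 and part of neither new bond. The varied group therefore stands one bond away from C3, the end that bonds to C7, and two bonds away from C8, the end that bonds to C6. The two ends of the diene differ in just this respect: C3 is bonded to the substituted carbon, and C8 is bonded to C4, which bears a hydrogen. In the product the group is still on C1, now a carbon of the ring double bond, and C3 alone separates C1 from C7, the ring carbon that carries the ketone group.

As drawn, the members fall into two groups by the atom joined to C1. In the chloro member (`C=CC(=C)Cl`), the fluoro member (`C=CC(=C)F`) and the bromo member (`C=CC(=C)Br`), that atom is a halogen. In the cyano member (`C=CC(=C)C#N`) and the methyl member (`C=CC(=C)C`), it is a carbon, triply bonded to nitrogen in the one case and bearing three hydrogens in the other.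

How high is the climb in each member? As the convention for all that comes, the level is ωB97M-V/def2-TZVP//B3LYP-D3(BJ)/def2-SVP in the gas phase and the energies are given in electronic energy, unless something else is named; a barrier is counted from the separated molecules. In rising order of the barrier in electronic energy above the separated molecules at ωB97M-V/def2-TZVP//B3LYP-D3(BJ)/def2-SVP in the gas phase: the methyl member, 11.4 kcal/mol; the bromo member, 13.7 kcal/mol, and the chloro member, 13.8 kcal/mol, and the cyano member, 14.3 kcal/mol, and the fluoro member, 14.3 kcal/mol, about the same. Where do the two members with carbon on C1 stand in that order, and where do the three with a halogen? The spread comes out as a range of 2.9 kcal/mol between the lowest and the highest value of the barrier in electronic energy above the separated molecules at ωB97M-V/def2-TZVP//B3LYP-D3(BJ)/def2-SVP in the gas phase in the series. Beside it stands a range of 3.8 kcal/mol between the lowest and the highest value of the barrier in electronic energy above the separated molecules at B3LYP-D3(BJ)/def2-SVP in the gas phase in the series.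

What else changes from member to member? The reaction energy is one candidate, as every member closes the same ring and changes the same bonds. The calculation starts from a reaction energy of -47.2 kcal/mol in electronic energy between the separate, relaxed molecules of the two sides at ωB97M-V/def2-TZVP//B3LYP-D3(BJ)/def2-SVP in the gas phase for the chloro member. Next comes a reaction energy of -46.7 kcal/mol in electronic energy between the separate, relaxed molecules of the two sides at ωB97M-V/def2-TZVP//B3LYP-D3(BJ)/def2-SVP in the gas phase for the fluoro member. Then stands a reaction energy of -48.0 kcal/mol in electronic energy between the separate, relaxed molecules of the two sides at ωB97M-V/def2-TZVP//B3LYP-D3(BJ)/def2-SVP in the gas phase for the cyano member. Beside these the calculation places a reaction energy of -47.2 kcal/mol in electronic energy between the separate, relaxed molecules of the two sides at ωB97M-V/def2-TZVP//B3LYP-D3(BJ)/def2-SVP in the gas phase for the methyl member. The fifth value is a reaction energy of -47.7 kcal/mol in electronic energy between the separate, relaxed molecules of the two sides at ωB97M-V/def2-TZVP//B3LYP-D3(BJ)/def2-SVP in the gas phase for the bromo member.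

A second candidate lies in the transition state itself. How far have the two new bonds come there? As the yardstick for that question, bond orders are Wiberg bond orders in the IAO basis, at B3LYP-D3(BJ)/def2-SVP. The transition state is early in all five members. Member by member, on average the two forming bonds stand at 33% of their change in bond order at the transition state of the chloro member, and on average the two forming bonds stand at 33% of their change in bond order at the transition state of the fluoro member. In the calculation, on average the two forming bonds stand at 32% of their change in bond order at the transition state of the cyano member, and on average the two forming bonds stand at 32% of their change in bond order at the transition state of the methyl member. The remaining member completes the set: on average the two forming bonds stand at 33% of their change in bond order at the transition state of the bromo member.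

That average treats the two new bonds as one, and the drawing gives them different surroundings. What are their separate distances? Among the three with a halogen on C1, the optimised structures have lengths of 2.04 Å for C8-C6 and 2.62 Å for C3-C7 at the transition state of the chloro member, lengths of 2.01 Å for C8-C6 and 2.69 Å for C3-C7 at the transition state of the fluoro member and lengths of 2.04 Å for C8-C6 and 2.60 Å for C3-C7 at the transition state of the bromo member. With carbon on C1, the optimised structures have lengths of 2.07 Å for C8-C6 and 2.58 Å for C3-C7 at the transition state of the cyano member and lengths of 2.01 Å for C8-C6 and 2.70 Å for C3-C7 at the transition state of the methyl member.

Which of the two new bonds has come further in each member? For the halogen group, at the transition state of the chloro member, C8-C6 is further along than C3-C7; at the transition state of the fluoro member, C8-C6 is further along than C3-C7; at the transition state of the bromo member, C3-C7 is less advanced than C8-C6. For the two with carbon on C1, C8-C6 is further along than C3-C7 at the transition state of the cyano member, and at the transition state of the methyl member, C3-C7 is less advanced than C8-C6.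

One candidate remains, and it condenses the two bonds into a single value for each member: the synchronicity. How evenly do the two bonds change, and how does that order stand beside the order of the barriers? In rising order of the synchronicity at the transition state: the methyl member, 0.50, and the fluoro member, 0.53, about the same; the chloro member, 0.59, and the bromo member, 0.61, and the cyano member, 0.64, about the same.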